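I start with the groups on the reacting atoms in the drawing, `C=C[C:1]#[N+:8][O-:6].COc1ccc(S(=O)(=O)[C:9]#[N:7])cc1>>C=C[c:1]1[n:8][o:6][c:9](S(=O)(=O)c2ccc(OC)cc2)[n:7]1`. C1 carries a vinyl group and is triply bonded to N8, and N8 in turn holds O6, with a formal plus charge on N8 and a formal minus charge on O6. In the other partner C9 is triply bonded to N7, and C9 also holds the sulfur of a sulfonyl group. That sulfur is attached to a benzene ring with a methoxy group at the opposite ring position. So each end of the three-atom unit C1, N8, O6 faces an atom of the cyano group: C1 can reach N7 and O6 can reach C9. C1-N7 and O6-C9 are the two bonds that form. C1-N8 and N7-C9 are triple bonds on the left and ring bonds on the right. The product holds a ring of five atoms, C1, N8, O6, C9 and N7 in that order, with the vinyl group on C1 and the sulfonyl group on C9.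

The step drawn here, read from left to right, is a 1,3-dipolar cycloaddition of a nitrile oxide to a cyano group.

The saddle point for this step was located at B3LYP-D3(BJ)/def2-SVP, and there the reacting atoms form a ring of five atoms. The saddle point and the minima on both sides were optimised at that level alone; every other level here is a single point on those geometries. For a chemist who picks up a barrier from a paper, that raises plain questions. How high is the barrier at the level of the geometry? What happens to that number when the level changes and the geometries stay put? And what becomes of the reaction energy across the same levels?

Unless something else is named, an energy here is an electronic energy at B3LYP-D3(BJ)/def2-SVP in the gas phase and a barrier is counted from the separated molecules.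

Take the shifts first, each one counted from the level of the geometry. The first level on my list changes both functional and basis set. Going from B3LYP-D3(BJ)/def2-SVP to M06-2X/6-31G(d)//B3LYP-D3(BJ)/def2-SVP, in electronic energy in the gas phase, raises the barrier, counted from the separated molecules, by 3.4 kcal/mol. The next level keeps that functional and swaps the basis set. Going from B3LYP-D3(BJ)/def2-SVP to M06-2X/def2-TZVP//B3LYP-D3(BJ)/def2-SVP, in electronic energy in the gas phase, raises the barrier, counted from the separated molecules, by 7.3 kcal/mol. Then comes another functional on the basis set just used. Going from B3LYP-D3(BJ)/def2-SVP to PBE0-D3(BJ)/def2-TZVP//B3LYP-D3(BJ)/def2-SVP, in electronic energy in the gas phase, raises the barrier, counted from the separated molecules, by 3.3 kcal/mol. The next level keeps that basis set and names a further functional. Going from B3LYP-D3(BJ)/def2-SVP to ωB97M-V/def2-TZVP//B3LYP-D3(BJ)/def2-SVP, in electronic energy in the gas phase, raises the barrier, counted from the separated molecules, by 4.2 kcal/mol. The last level returns to the basis set of the geometry's own level, with a functional of its own. Going from B3LYP-D3(BJ)/def2-SVP to ωB97X-D/def2-SVP//B3LYP-D3(BJ)/def2-SVP, in electronic energy in the gas phase, raises the barrier, counted from the separated molecules, by 4.4 kcal/mol.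

Now the barriers themselves, in the same order of levels, headed by the level of the geometry. With the saddle point and the minima on both sides kept as optimised at B3LYP-D3(BJ)/def2-SVP, the barrier in electronic energy above the separated molecules in the gas phase comes to 5.4 kcal/mol at B3LYP-D3(BJ)/def2-SVP, 8.8 kcal/mol at M06-2X/6-31G(d), 12.7 kcal/mol at M06-2X/def2-TZVP, 8.7 kcal/mol at PBE0-D3(BJ)/def2-TZVP, 9.6 kcal/mol at ωB97M-V/def2-TZVP and 9.8 kcal/mol at ωB97X-D/def2-SVP.

Then the far end of the path, the product against the starting molecules. At the level of the geometry the calculation has a reaction energy of -57.6 kcal/mol at B3LYP-D3(BJ)/def2-SVP in the gas phase, in electronic energy, between the separate, relaxed molecules of the two sides. In the order used so far, the series goes on with a reaction energy of -65.7 kcal/mol at M06-2X/6-31G(d)//B3LYP-D3(BJ)/def2-SVP in the gas phase, in electronic energy, between the separate, relaxed molecules of the two sides. Next comes a reaction energy of -58.1 kcal/mol at M06-2X/def2-TZVP//B3LYP-D3(BJ)/def2-SVP in the gas phase, in electronic energy, between the separate, relaxed molecules of the two sides. Then stands a reaction energy of -61.7 kcal/mol at PBE0-D3(BJ)/def2-TZVP//B3LYP-D3(BJ)/def2-SVP in the gas phase, in electronic energy, between the separate, relaxed molecules of the two sides. The calculation also has a reaction energy of -62.0 kcal/mol at ωB97M-V/def2-TZVP//B3LYP-D3(BJ)/def2-SVP in the gas phase, in electronic energy, between the separate, relaxed molecules of the two sides. The series closes with a reaction energy of -63.9 kcal/mol at ωB97X-D/def2-SVP//B3LYP-D3(BJ)/def2-SVP in the gas phase, in electronic energy, between the separate, relaxed molecules of the two sides.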